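Take the step as drawn: `CN(C)/[CH:4]=[CH:9]/[CH:6]=[CH2:8].C[C:5]#[C:2]C#N>>CN(C)[C@H:4]1[CH:9]=[CH:6][CH2:8][C:2](C#N)=[C:5]1C`. Two bonds have to be made. C8-C2 forms between the methylene end of `[CH2:8]=[CH:6]/[CH:9]=[CH:4]/N(C)C` and the alkyne carbon of `C[C:5]#[C:2]C#N` that carries the cyano group. C4-C5 forms between the carbon that carries the dimethylamino group and the alkyne carbon that carries the methyl group. Nothing is drawn as breaking, yet the drawing asks for more. C8-C6 drops to a single bond, C9-C4 drops to a single bond, and C6-C9 rises to a double bond. C2-C5, drawn triple in the reactant, stands double in the product. The atoms C4, C9, C6, C8, C2 and C5 make up the new ring of six atoms. As drawn, from left to right, this step is a Diels-Alder reaction with an alkyne as the dienophile.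

What has to be known about the climb to this product? How high is it, counted from where, and does the figure stay put when the method or the surrounding medium changes? Every figure here carries its terms: what follows is electronic energy at ωB97M-V/def2-TZVP on geometries from B3LYP-D3(BJ)/def2-SVP in the gas phase, with each barrier counted from the separated molecules, wherever nothing else is named.

On those terms the step has a 21.5 kcal/mol barrier at ωB97M-V/def2-TZVP//B3LYP-D3(BJ)/def2-SVP in the gas phase, in electronic energy, above the separated molecules. A sceptic asks next about the zero, since two partners can meet in a complex and start from there. Taken from that starting point, the step has a 23.3 kcal/mol barrier at ωB97M-V/def2-TZVP//B3LYP-D3(BJ)/def2-SVP in the gas phase, in electronic energy, above the complex of the two partners. How far apart do the two zeros lie on the geometry's own method? Counted from the complex of the two partners the barrier in electronic energy at B3LYP-D3(BJ)/def2-SVP in the gas phase is 3.0 kcal/mol higher than counted from the separated molecules. The depth of the complex is no sharp number here: in a double-zeta basis close partners borrow each other's basis functions, and that lowers both the complex and the transition state by a few kcal/mol against the separated molecules.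

The structures can stay fixed while the method is exchanged, and that is the next thing to test. What does each method give for one and the same saddle point? With the saddle point and the minima on both sides kept as optimised at B3LYP-D3(BJ)/def2-SVP, the barrier in electronic energy above the separated molecules in the gas phase comes to 16.2 kcal/mol at B3LYP-D3(BJ)/def2-SVP, 20.2 kcal/mol at M06-2X/6-311+G(d,p), 18.7 kcal/mol at M06-2X/6-31G(d), 19.6 kcal/mol at ωB97X-D/def2-SVP and 21.5 kcal/mol at ωB97M-V/def2-TZVP.

Each method can also be set against the one that produced the geometries. With B3LYP-D3(BJ)/def2-SVP as the reference, M06-2X/6-311+G(d,p)//B3LYP-D3(BJ)/def2-SVP gives a barrier, counted from the separated molecules, that is 4.0 kcal/mol higher, in electronic energy in the gas phase. With B3LYP-D3(BJ)/def2-SVP as the reference, M06-2X/6-31G(d)//B3LYP-D3(BJ)/def2-SVP gives a barrier, counted from the separated molecules, that is 2.5 kcal/mol higher, in electronic energy in the gas phase. With B3LYP-D3(BJ)/def2-SVP as the reference, ωB97X-D/def2-SVP//B3LYP-D3(BJ)/def2-SVP gives a barrier, counted from the separated molecules, that is 3.4 kcal/mol higher, in electronic energy in the gas phase.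

One question on the surroundings remains: what does a continuum medium do to the barrier? Going from the gas phase to a conductor-like polarizable continuum model of acetonitrile at B3LYP-D3(BJ)/def2-SVP, in electronic energy, moves the barrier, counted from the separated molecules, by 0.3 kcal/mol: the two values count as about the same. Going from the gas phase to the SMD (solvation model based on density) continuum model of acetonitrile at B3LYP-D3(BJ)/def2-SVP, in electronic energy, moves the barrier, counted from the separated molecules, by 0.1 kcal/mol: the two values count as about the same. Going from the gas phase to a conductor-like polarizable continuum model of toluene at B3LYP-D3(BJ)/def2-SVP, in electronic energy, moves the barrier, counted from the separated molecules, by 0.1 kcal/mol: the two values count as about the same. Going from the gas phase to the SMD (solvation model based on density) continuum model of toluene at B3LYP-D3(BJ)/def2-SVP, in electronic energy, moves the barrier, counted from the separated molecules, by 0.6 kcal/mol: the two values count as about the same.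

Where, finally, does the step lead? The step has a reaction energy of -55.1 kcal/mol at ωB97M-V/def2-TZVP//B3LYP-D3(BJ)/def2-SVP in the gas phase, in electronic energy, between the minima at the two ends of the path. The geometry's method gives a reaction energy of -50.3 kcal/mol at B3LYP-D3(BJ)/def2-SVP in the gas phase, in electronic energy, between the minima at the two ends of the path.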